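Look at the molecules as drawn, class. In `[CH2-:1]/[N+:7](C)=[CH:2]\[C:6](C)=O` and in `C=C/[CH:2]=[N+:7](\[CH2-:1])C` the nitrogen N7 carries a methyl group and is joined to a methylene end, C1, and to a methine carbon, C2. On C2 sits an acetyl group in the one member and a vinyl group in the other. The partner in both is `[CH2:8]=[CH:4]CC#N`, with its terminal carbon C8 and its inner carbon C4, which bears the cyanomethyl group. Here is the acetyl reaction with its labels: `C/[N+:7]([CH2-:1])=[CH:2]/[C:6](C)=O.N#CC[CH:4]=[CH2:8]>>C[N:7]1[CH2:1][CH2:8][C@@H:4](CC#N)[C@@H:2]1[C:6](C)=O`. Two bonds form, C2-C4 and C1-C8, and the product has a ring of five atoms: N7, C1, C8, C4 and C2.

So what has been changed? One group, and it stands directly on C2, an atom that gains a bond. That leaves you with some open questions. What does the swap do to the barrier? Does it reach C2-C4 alone, or also C1-C8 at the other end? And where does the step end?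

Barriers come first, and you need the convention for them: barriers are counted from the separated molecules; unless something else is named they are given in electronic energy, in the gas phase, at ωB97M-V/def2-TZVP//B3LYP-D3(BJ)/def2-SVP. In the calculation, from the acetyl member to the vinyl member the barrier in electronic energy above the separated molecules at ωB97M-V/def2-TZVP//B3LYP-D3(BJ)/def2-SVP in the gas phase goes down by 4.1 kcal/mol, from 3.6 kcal/mol to -0.5 kcal/mol.

Now go to the transition states. The acetyl member's is endo and s-cis; the vinyl member's is endo, with the reacting atoms in a ring of five. Where on the path do they stand? The transition state is early in both members. Before we talk about bond change, one definition: bond orders are Wiberg bond orders in the IAO basis, at B3LYP-D3(BJ)/def2-SVP.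

Start at C2, where the group sits. What has happened at C2-C4? The two members are about the same in the C2-C4 distance and the mean share of their change in bond order that the two forming bonds have made, all at the transition state. Then move to the other end of the molecule and look at C1-C8. C1-C8 at the transition state of the vinyl member, 2.27 Å, is longer than that bond at the transition state of the acetyl member, 2.17 Å. Now compare the two new bonds inside each member: C1-C8 at the transition state of the acetyl member, 2.17 Å, is shorter than C2-C4, 2.55 Å, and C1-C8 at the transition state of the vinyl member, 2.27 Å, is shorter than C2-C4, 2.55 Å.

How evenly do the two bonds change? The synchronicity at the transition state of the vinyl member, 0.81, is larger than that at the transition state of the acetyl member, 0.75.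

And where does the step end? The calculation has it that the reaction energy in electronic energy between the separate, relaxed molecules of the two sides at ωB97M-V/def2-TZVP//B3LYP-D3(BJ)/def2-SVP in the gas phase for the vinyl member, -71.1 kcal/mol, is lower than that for the acetyl member, -59.2 kcal/mol.

Now back to the transition states. Does the C1-C8 distance go along with the barrier in this pair?

In this pair the lower barrier in electronic energy above the separated molecules at ωB97M-V/def2-TZVP//B3LYP-D3(BJ)/def2-SVP in the gas phase goes with the longer C1-C8 distance at the transition state.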